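Start with the groups on the reacting atoms in `Fc1c(F)c(F)c([N:9]=[N+:3]=[N-:1])c(F)c1F.FC(F)C[C:5]#[CH:8]>>Fc1c(F)c(F)c(-[n:9]2[n:3][n:1][cH:8][c:5]2CC(F)F)c(F)c1F`. N9 heads a chain of three nitrogens, N9, N3 and N1, and N9 is the atom bonded to a benzene ring that carries five fluorines. N3, in the middle of the chain, has the formal positive charge, and N1, at the open end, has the formal negative charge. On the other partner, C8 is the terminal carbon and carries a hydrogen. C5 carries a methylene group, and the carbon next to that methylene bears two fluorines and a hydrogen.

As drawn, from left to right, this step is a 1,3-dipolar cycloaddition of an azide to an alkyne.

Read off the product and you see what has to happen. N9-C5 forms and N1-C8 forms. Those two new bonds join the ends of the chain to the two carbons of the triple bond, so N9, N3, N1, C8 and C5 now stand in one ring. The ring of the product has five members. In that ring, N9 keeps the benzene ring, C5 keeps the methylene group and C8 keeps its hydrogen. So the nitrogen with the benzene ring stands next to the carbon with the methylene group. N3-N1 is drawn as a double bond in the reactant and C5-C8 as a triple bond; both now lie inside the ring.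

Two things to fix for the numbers that come. The level is B3LYP-D3(BJ)/def2-SVP in the gas phase, the energies are given in electronic energy and a barrier is counted from the complex of the two partners, unless something else is named. Also, by bond order is meant the Wiberg bond order in the IAO basis, by charge the IAO charge.

Now take the path from the reactant end, and keep your eye on N9-C5 and N1-C8. The point at 24% of the stretch of the path in which the bonds change has an electronic energy at B3LYP-D3(BJ)/def2-SVP in the gas phase of 19.3 kcal/mol above the complex of the two partners, with 2.32 Å for N9-C5 (bond order 0.19), 2.14 Å for N1-C8 (0.28). Where does the transition state lie? The transition state comes at 30% of the stretch of the path in which the bonds change. How high is that point? You get a 19.8 kcal/mol barrier in electronic energy above the complex of the two partners at B3LYP-D3(BJ)/def2-SVP in the gas phase, and right beside it stands a 23.2 kcal/mol barrier in electronic energy above the complex of the two partners at ωB97M-V/def2-TZVP//B3LYP-D3(BJ)/def2-SVP in the gas phase. How far have the two forming bonds come there? At the transition state the two forming bonds stand, on average, at 23% of their change in bond order; under 40% counts as early and over 60% as late, so it is early; the per cent of the stretch measures something else, the place on the way. The path has a single stage.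

Look again at N9-C5 and N1-C8. The point at 97% of the stretch of the path in which the bonds change has an electronic energy at B3LYP-D3(BJ)/def2-SVP in the gas phase of 46.6 kcal/mol below the complex of the two partners, with 1.50 Å for N9-C5 (bond order 1.11), 1.38 Å for N1-C8 (1.27). From the point at 97% of that stretch the energy has 15.4 kcal/mol yet to fall to the minimum at the product end of the path. The calculation gives a reaction energy of -62.0 kcal/mol in electronic energy between the minima at the two ends of the path at B3LYP-D3(BJ)/def2-SVP in the gas phase.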